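The bonds to be made and broken are named by the atom labels of this step: `Fc1cc(F)cc([C:5]2=[C:7](Cl)[C@@H:9]3CC[C@H:6]2[C:4]3=[O:2])c1>>[O+:2]#[C-:4].Fc1cc(F)cc([C:5]2=[CH:6]CC[CH:9]=[C:7]2Cl)c1`. The step drawn here, read from left to right, is a cheletropic loss of carbon monoxide from a cyclic ketone to a diene.

The reactant, `[O:2]=[C:4]1[C@H:9]2CC[C@@H:6]1[C:5](c1cc(F)cc(F)c1)=[C:7]2Cl`, is a bicyclic ketone. Its six-membered carbon ring contains the alkene C7-C5, and the carbonyl carbon C4 spans that ring as a one-atom bridge between C9 and C6. O2 is the carbonyl oxygen on that bridge. The product side has two separate molecules. One is carbon monoxide, `[C-:4]#[O+:2]`, made up of C4 and O2. The other is the diene `Fc1cc(F)cc(C2=CCCC=C2Cl)c1`, a single six-membered carbon ring with two conjugated carbon-carbon double bonds.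

Two bonds break: C9-C4 and C6-C4. No two atoms that stood apart in the reactant are bonded in the products. C9-C7 rises to a double bond. C5-C6 rises to a double bond. C7-C5 drops to a single bond. C4-O2, a double bond in the ketone, is drawn as a triple bond in carbon monoxide, with a formal negative charge on C4 and a formal positive charge on O2.

C5 carries a phenyl ring with two fluorines, each meta to the ring carbon bonded to C5. C7 carries a chlorine. C9 and C6 each carry one hydrogen, and both are stereocentres in the ketone. In the diene, neither C9 nor C6 is a stereocentre, and these two atoms are the outer ends of the diene, with C5 and C7 as its inner carbons.

Geometries, harmonic frequencies and energies are all computed at B3LYP-D3(BJ)/def2-SVP in the gas phase; both reaction energies are taken between the separate, relaxed molecules of the two sides, the reactant side's energy being taken off the product side's; in this class one molecule becomes two; 298.15 K, every species an ideal gas at 1 atm. This step has an electronic reaction energy of 13.6 kcal/mol; in free energy it stands at -1.6 kcal/mol: a correction of -15.2 kcal/mol. -12.3 kcal/mol is the entropy term by itself: splitting one molecule into two trades vibration for translation and rotation; beside the entropy term stands -2.9 kcal/mol of zero-point energy and thermal enthalpy. Over 8,144 computed steps of every class in which one molecule becomes two (up to 24 non-hydrogen atoms), the middle one of the corrections is -15.1 kcal/mol; four in five stay between -17.1 kcal/mol and -13.3 kcal/mol; where no class is known, take 15.1 kcal/mol off the electronic reaction energy and keep a margin of 2.0 kcal/mol. The margin is too narrow for some kinds of splitting, though, which take off about 18 kcal/mol. -14.8 kcal/mol is the median correction of 454 counted steps of this one class; four in five of them lie from -15.3 kcal/mol to -14.1 kcal/mol; the step told here stands inside that range. To estimate the reaction energy in free energy of a further step of this class, take 14.8 kcal/mol off its electronic reaction energy and allow 0.7 kcal/mol, as far as that range reaches from the median; a margin here is on the correction alone, not on the reaction energy's own accuracy. On this step the coarser rule gives -1.5 kcal/mol against -1.6 kcal/mol computed: 0.1 kcal/mol apart, inside the coarser rule's margin of 2.0 kcal/mol. By the class's rule the estimate is 13.6 kcal/mol less 14.8 kcal/mol, or -1.2 kcal/mol: a gap of 0.4 kcal/mol to the computed -1.6 kcal/mol, inside that rule's margin of 0.7 kcal/mol; on this step the rule by the count of molecules is the closer of the two. For steps of this kind the more reliable ωB97M-V/def2-TZVP puts the electronic reaction energy about 5 kcal/mol lower than B3LYP-D3(BJ)/def2-SVP does, which would make it about +9 kcal/mol for this step.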